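What has to be known before anything else is what the drawing holds. The step as drawn is `C[C:4](=[O:7])/[CH:3]=[C:9](/[N+](=O)[O-])[CH3:1]>>C/[C:4]([OH:7])=[CH:3]/[C:9]([N+](=O)[O-])=[CH2:1]`. On the left, C9 carries the nitro group and the methyl carbon C1, C3 links C9 to C4, and C4 carries a second methyl group and the carbonyl oxygen O7. H1 sits on C1. Which bonds must change? The H1-O7 bond forms and the H1-C1 bond breaks. C1-C9 rises to a double bond, C3-C4 rises to a double bond, C9-C3 drops to a single bond and C4-O7 drops to a single bond.

As drawn, from left to right, this step is a [1,5] sigmatropic shift of hydrogen from a methyl group, cis to the carbonyl group, to the oxygen of an enone or enal, giving a dienol.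

How high should the climb be? The forecaster reasoned that the H1-C1 bond would be a strong one to break. It thought that the hydrogen would have to cross a long carbon-to-oxygen distance. The forecaster argued that the nitro group on C9 would acidify that bond and that it would stabilise negative character on C1. A barrier somewhat below that of a plain hydrocarbon shift was therefore expected.

And what should the step cost overall? The forecaster reasoned that trading a carbon-oxygen double bond for a carbon-carbon double bond would cost energy. It thought that conjugation from the hydroxyl group through the diene to the nitro group would win part of that back, but this premise is mistaken, as the hydroxyl group's donation reaches C3 and C1 and not the cross-conjugated nitro group on C9. The step was expected to remain uphill.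

Both questions need an energy, and an energy needs a convention. The level is ωB97M-V/def2-TZVP//B3LYP-D3(BJ)/def2-SVP in the gas phase, the energies are given in electronic energy and a barrier is counted from the reactant at its lowest located minimum, unless something else is named. The climb to the saddle point comes out as a barrier of 31.8 kcal/mol above the reactant at its lowest located minimum, in electronic energy at ωB97M-V/def2-TZVP//B3LYP-D3(BJ)/def2-SVP in the gas phase. The blind forecast of 36.0 kcal/mol for the barrier in electronic energy above the reactant at its lowest located minimum at ωB97M-V/def2-TZVP//B3LYP-D3(BJ)/def2-SVP in the gas phase came out 4.2 kcal/mol too high.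

Is the bare electronic energy the whole cost? Zero-point energy is the vibrational energy that a molecule keeps even at absolute zero. Including it brings a barrier of 29.0 kcal/mol above the reactant at its lowest located minimum, in electronic energy with zero-point energy at ωB97M-V/def2-TZVP//B3LYP-D3(BJ)/def2-SVP in the gas phase. Enthalpy comes next, with a barrier of 28.3 kcal/mol above the reactant at its lowest located minimum, in enthalpy at ωB97M-V/def2-TZVP//B3LYP-D3(BJ)/def2-SVP in the gas phase. Free energy then gives a barrier of 30.0 kcal/mol above the reactant at its lowest located minimum, in free energy (harmonic, 1 atm) at ωB97M-V/def2-TZVP//B3LYP-D3(BJ)/def2-SVP in the gas phase. What does the standard state do to that? The same treatment has a barrier of 30.0 kcal/mol above the reactant at its lowest located minimum, in free energy (harmonic, 1 M) at ωB97M-V/def2-TZVP//B3LYP-D3(BJ)/def2-SVP in the gas phase. And the low modes? Their separate treatment brings a barrier of 29.7 kcal/mol above the reactant at its lowest located minimum, in free energy (low modes after Grimme, 1 atm) at ωB97M-V/def2-TZVP//B3LYP-D3(BJ)/def2-SVP in the gas phase. The standard state, taken once more, gives a barrier of 29.7 kcal/mol above the reactant at its lowest located minimum, in free energy (low modes after Grimme, 1 M) at ωB97M-V/def2-TZVP//B3LYP-D3(BJ)/def2-SVP in the gas phase.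

From where is all this counted? Each barrier so far starts at the reactant at its lowest located minimum. The minimum at the reactant end of the path is a starting point of its own, and from there the calculation has a barrier of 31.8 kcal/mol above the minimum at the reactant end of the path, in electronic energy at ωB97M-V/def2-TZVP//B3LYP-D3(BJ)/def2-SVP in the gas phase.

Where does the step lead? The path ends with a 9.6 kcal/mol reaction energy between the minima at the two ends of the path, in electronic energy at ωB97M-V/def2-TZVP//B3LYP-D3(BJ)/def2-SVP in the gas phase. The other level has a 10.4 kcal/mol reaction energy between the minima at the two ends of the path, in electronic energy at B3LYP-D3(BJ)/def2-SVP in the gas phase. The calculation also has a 9.6 kcal/mol reaction energy between the reactant and the product, each at its lowest located minimum, in electronic energy at ωB97M-V/def2-TZVP//B3LYP-D3(BJ)/def2-SVP in the gas phase. The blind forecast of 6.0 kcal/mol for the reaction energy in electronic energy between the reactant and the product, each at its lowest located minimum at ωB97M-V/def2-TZVP//B3LYP-D3(BJ)/def2-SVP in the gas phase came out 3.6 kcal/mol too low.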